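`C1CC1/[CH:1]=[CH:5]/[CH:8]=[CH2:9].[CH2:7]=[CH2:2]`

Let us start with the bonds. Two new bonds have to be made: C9-C7 forms, and C1-C2 forms. You can read the partners off the drawing. One is the diene `C1CC1/[CH:1]=[CH:5]/[CH:8]=[CH2:9]`, a chain running C1, C5, C8, C9, with a cyclopropyl group attached to C1. The other is ethene, `[CH2:7]=[CH2:2]`. What happens to the double bonds as drawn? C9-C8 drops to a single bond, C5-C1 drops to a single bond, and C7-C2 drops to a single bond. In the middle of the old diene, C8-C5 rises to a double bond. The product is `C1CC1[C@H:1]1[CH:5]=[CH:8][CH2:9][CH2:7][CH2:2]1`, a cyclohexene that still carries the three-membered ring on C1, now a stereocentre.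

How are the reacting atoms arranged at the saddle point? They form a ring of six atoms: C1, C5, C8, C9, C7 and C2.

Now to the energies, and here you need a convention. Please note it down: unless something else is named, an energy here is an electronic energy at B3LYP-D3(BJ)/def2-SVP in the gas phase, and a barrier is counted from the separated molecules. The saddle point and the minima on both sides of it were optimised at B3LYP-D3(BJ)/def2-SVP. Every other level named below is a single point on those structures.

So what is open? How high is the barrier? And how much does the number depend on the level that you name beside it? Take the shifts one level at a time, beginning with those that keep the functional of the geometries.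

With the other small basis set, going from B3LYP-D3(BJ)/def2-SVP to B3LYP-D3(BJ)/6-31G(d)//B3LYP-D3(BJ)/def2-SVP, in electronic energy in the gas phase, moves the barrier, counted from the separated molecules, by 0.5 kcal/mol, which counts as about the same.

With the triple-zeta basis set, going from B3LYP-D3(BJ)/def2-SVP to B3LYP-D3(BJ)/def2-TZVP//B3LYP-D3(BJ)/def2-SVP, in electronic energy in the gas phase, raises the barrier, counted from the separated molecules, by 3.2 kcal/mol.

Next you change the functional. Here, going from B3LYP-D3(BJ)/def2-SVP to M06-2X/def2-TZVP//B3LYP-D3(BJ)/def2-SVP, in electronic energy in the gas phase, raises the barrier, counted from the separated molecules, by 4.6 kcal/mol.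

Two range-separated levels remain. For one of them, going from B3LYP-D3(BJ)/def2-SVP to ωB97M-V/def2-TZVP//B3LYP-D3(BJ)/def2-SVP, in electronic energy in the gas phase, raises the barrier, counted from the separated molecules, by 5.7 kcal/mol.

For the other, going from B3LYP-D3(BJ)/def2-SVP to ωB97X-D/6-311+G(d,p)//B3LYP-D3(BJ)/def2-SVP, in electronic energy in the gas phase, raises the barrier, counted from the separated molecules, by 5.2 kcal/mol.

Which barriers stand at the ends of these shifts? In the same order of levels, keeping the structures of the saddle point and of the minima on both sides as B3LYP-D3(BJ)/def2-SVP gave them, the barrier in electronic energy above the separated molecules in the gas phase is 16.7 kcal/mol at B3LYP-D3(BJ)/def2-SVP, 16.2 kcal/mol at B3LYP-D3(BJ)/6-31G(d), 19.9 kcal/mol at B3LYP-D3(BJ)/def2-TZVP, 21.3 kcal/mol at M06-2X/def2-TZVP, 22.4 kcal/mol at ωB97M-V/def2-TZVP and 21.9 kcal/mol at ωB97X-D/6-311+G(d,p).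

One question is left: what does the whole step give back once the ring is closed? At the geometry's own level the computed result is a reaction energy in electronic energy between the separate, relaxed molecules of the two sides at B3LYP-D3(BJ)/def2-SVP in the gas phase that comes to -44.7 kcal/mol.

With the triple-zeta basis set you find a reaction energy in electronic energy between the separate, relaxed molecules of the two sides at B3LYP-D3(BJ)/def2-TZVP//B3LYP-D3(BJ)/def2-SVP in the gas phase that comes to -37.0 kcal/mol.

After the change of functional the calculation has a reaction energy in electronic energy between the separate, relaxed molecules of the two sides at M06-2X/def2-TZVP//B3LYP-D3(BJ)/def2-SVP in the gas phase that comes to -43.7 kcal/mol.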